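Start with the bonds in `C[S:6][O:3][C:8]1([C:1]#[C:5]c2cccnc2)CCC1>>C[S@@:6](=[O:3])[C:5](c1cccnc1)=[C:1]=[C:8]1CCC1`: C5-S6 has to form and C8-O3 has to break. As drawn, from left to right, this step is a [2,3]-sigmatropic rearrangement of a propargylic sulfenate to an allenyl sulfoxide. What can you read off the drawing? S6 carries a methyl group and O3, and O3 is bonded to C8, a carbon of a four-membered ring. C8 also carries C1, and C1 is triple-bonded to C5, which bears the pyridine ring. On the product side, O3-S6 gains double-bond character, C1-C8 rises to a double bond, and C5-C1 is drawn double where it was triple. At the transition state the reacting atoms form a ring of five atoms: S6, O3, C8, C1 and C5.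

What is open, then? How high is the saddle point, where do you start counting, and how much does the number depend on the method and the surrounding medium?

For the energies, the level is ωB97M-V/def2-TZVP//B3LYP-D3(BJ)/def2-SVP in the gas phase, the energies are given in electronic energy and a barrier is counted from the reactant at its lowest located minimum, unless something else is named. How high is it? Starting from `CSOC1(C#Cc2cccnc2)CCC1`, the calculation finds a barrier of 23.0 kcal/mol at ωB97M-V/def2-TZVP//B3LYP-D3(BJ)/def2-SVP in the gas phase, in electronic energy, above the reactant at its lowest located minimum. Where else can you start the count? A second starting point gives a barrier of 23.0 kcal/mol at ωB97M-V/def2-TZVP//B3LYP-D3(BJ)/def2-SVP in the gas phase, in electronic energy, above the minimum at the reactant end of the path.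

Now hold the structures still and change the method. In the calculation, the barrier in electronic energy above the reactant at its lowest located minimum in the gas phase, always with the saddle point and the minima on both sides as optimised at B3LYP-D3(BJ)/def2-SVP, comes to 21.8 kcal/mol at B3LYP-D3(BJ)/def2-SVP, 23.0 kcal/mol at B3LYP/6-31G(d), 25.9 kcal/mol at ωB97X-D/6-311+G(d,p) and 23.0 kcal/mol at ωB97M-V/def2-TZVP. How far has each of two levels moved from the reference? Take them one at a time. With B3LYP-D3(BJ)/def2-SVP as the reference, B3LYP/6-31G(d)//B3LYP-D3(BJ)/def2-SVP gives a barrier, counted from the reactant at its lowest located minimum, that is 1.2 kcal/mol higher, in electronic energy in the gas phase. Likewise, with B3LYP-D3(BJ)/def2-SVP as the reference, ωB97X-D/6-311+G(d,p)//B3LYP-D3(BJ)/def2-SVP gives a barrier, counted from the reactant at its lowest located minimum, that is 4.1 kcal/mol higher, in electronic energy in the gas phase.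

What about the medium? Surround the molecule with a continuum and ask again. Going from the gas phase to a conductor-like polarizable continuum model of acetonitrile at B3LYP-D3(BJ)/def2-SVP, in electronic energy, moves the barrier, counted from the reactant at its lowest located minimum, by 0.2 kcal/mol: the two values count as about the same, and going from the gas phase to the SMD (solvation model based on density) continuum model of acetonitrile at B3LYP-D3(BJ)/def2-SVP, in electronic energy, moves the barrier, counted from the reactant at its lowest located minimum, by 0.1 kcal/mol: the two values count as about the same. Now change the solvent. Going from the gas phase to a conductor-like polarizable continuum model of toluene at B3LYP-D3(BJ)/def2-SVP, in electronic energy, moves the barrier, counted from the reactant at its lowest located minimum, by 0.1 kcal/mol: the two values count as about the same, and going from the gas phase to the SMD (solvation model based on density) continuum model of toluene at B3LYP-D3(BJ)/def2-SVP, in electronic energy, moves the barrier, counted from the reactant at its lowest located minimum, by 0.3 kcal/mol: the two values count as about the same.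

Where does the step lead? You arrive at `C[S@@](=O)C(=C=C1CCC1)c1cccnc1`. The step has a 10.1 kcal/mol reaction energy at B3LYP-D3(BJ)/def2-SVP in the gas phase, in electronic energy, between the minima at the two ends of the path. The step shows a 3.0 kcal/mol reaction energy at ωB97M-V/def2-TZVP//B3LYP-D3(BJ)/def2-SVP in the gas phase, in electronic energy, between the minima at the two ends of the path. By experiment this kind of rearrangement runs downhill, even where a calculation makes it uphill: in solution, propargylic sulfenates as a rule turn wholly into the allenyl sulfoxides.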